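Put this step on the board and read it with me: `CC(C)(C)Oc1ccc[c:1]([N:2]=[N+:4]=[N-:6])[n:7]1>>CC(C)(C)Oc1ccc[c:1]2[n:2][n:4][n:6][n:7]12`. The forecaster's first thought on seeing it was of a swing: the azide on C1 should turn until its end nitrogen N6 would face the ring nitrogen N7. The step drawn here, read from left to right, is an azide-tetrazole ring closure.

Before going on, read what the drawing gives you for free. Walk out from C1 along the chain and you pass N2, then N4, then N6. N4 carries the formal plus charge and N6 the formal minus charge. On the other side of C1 sits N7, a member of the six-membered ring, and the carbon on the far side of N7 bears the tert-butoxy group through its oxygen. The one bond drawn as new is N7-N6. The product carries a five-membered ring of four nitrogens and one carbon, fused to the six-membered ring.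

What should this closure cost? The forecaster reasoned that the lone pair on N7 would act as the nucleophile. It reasoned that N6 would be the electrophilic end of the azide. The forecaster argued that the oxygen of the tert-butoxy group would push electron density into the ring, and that this should lower the barrier somewhat. Against that, the azide would have to bend away from its linear shape, and that bending should cost energy. The turn of the azide into position over N7 should add to that cost. The forecaster concluded that these opposing effects should be weighed into one figure for the barrier.

And the forming bond? The forecaster thought that it would still be long at the transition state, with the bond only partly made. It expected the ring geometry to hold the two nitrogens at a distance well beyond the final single bond. What should the whole structure look like at that point? The forecaster reasoned that the geometry would lie between the open azide and the closed ring, so it reasoned that the transition state should be central.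

Now turn to the calculation, and start with the path itself: the path has a single stage, and the saddle point on it has a single imaginary frequency of 329i cm-1. How long is the new bond at each stop? The closed ring has N7-N6 measuring 1.36 Å at the product end of the path. The optimised transition state has N7-N6 measuring 1.89 Å at the transition state. The forecast of 2.05 Å for N7-N6 turned out 0.16 Å too long.

To say how far the bonds have come, you need a measure: by bond order is meant the Wiberg bond order in the IAO basis, by charge the IAO charge, at B3LYP-D3(BJ)/def2-SVP. Read three bonds side by side at the transition state, and you find a bond order of 0.53 for N7-N6 at the transition state, a bond order of 1.19 for C1-N2 and a bond order of 1.98 for N4-N6. N7-N6 has covered 44% of the way to its product bond order. What of the look of the transition state? The blind forecast that the transition state would be central holds: the transition state is central.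

Now for the energies, and you need one convention: unless the sentence names something else, read every energy as electronic energy with zero-point energy at PBE0-D3(BJ)/def2-TZVP on geometries from B3LYP-D3(BJ)/def2-SVP in the gas phase and every barrier as measured from the minimum at the reactant end of the path. Take the step as a whole first, where the calculation has a reaction energy of 4.2 kcal/mol at PBE0-D3(BJ)/def2-TZVP//B3LYP-D3(BJ)/def2-SVP in the gas phase, in electronic energy with zero-point energy, between the minima at the two ends of the path.

What does a surrounding continuum do to the climb? Take one solvent and two models. At B3LYP-D3(BJ)/def2-SVP, in electronic energy, the SMD (solvation model based on density) continuum model of acetonitrile in place of the gas phase lowers the barrier, counted from the reactant at its lowest located minimum, by 2.4 kcal/mol. Beside it, at B3LYP-D3(BJ)/def2-SVP, in electronic energy, a conductor-like polarizable continuum model of acetonitrile in place of the gas phase lowers the barrier, counted from the reactant at its lowest located minimum, by 1.5 kcal/mol. Then take the second solvent. At B3LYP-D3(BJ)/def2-SVP, in electronic energy, the SMD (solvation model based on density) continuum model of toluene in place of the gas phase lowers the barrier, counted from the reactant at its lowest located minimum, by 1.4 kcal/mol. With its other model, at B3LYP-D3(BJ)/def2-SVP, in electronic energy, a conductor-like polarizable continuum model of toluene in place of the gas phase moves the barrier, counted from the reactant at its lowest located minimum, by 0.8 kcal/mol: the two values count as about the same.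

So how high is the barrier itself? Line up the methods one beside the other: on the geometries optimised at B3LYP-D3(BJ)/def2-SVP, the saddle point's and those of the minima on both sides, the barrier in electronic energy with zero-point energy above the minimum at the reactant end of the path in the gas phase comes to 24.6 kcal/mol at B3LYP-D3(BJ)/def2-SVP, 24.7 kcal/mol at M06-2X/6-31G(d), 24.5 kcal/mol at ωB97X-D/6-311+G(d,p), 25.9 kcal/mol at ωB97X-D/def2-SVP and 23.6 kcal/mol at PBE0-D3(BJ)/def2-TZVP. The blind forecast of 22.0 kcal/mol for the barrier in electronic energy with zero-point energy above the minimum at the reactant end of the path at PBE0-D3(BJ)/def2-TZVP//B3LYP-D3(BJ)/def2-SVP in the gas phase turned out 1.6 kcal/mol too low, which counts as a hit.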